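The first thing I look at is what hangs on the reacting carbons. In `CS(=O)(=O)[C:8]#[C:7]c1ccccc1` the triple bond carries the methylsulfonyl group on C8 and the phenyl ring on C7. The other partner, `[CH2:1]=[CH:4][CH:5]=[CH2:3]`, carries no groups at all, only hydrogens on its four carbons, with C1 and C3 as its end carbons. The step as drawn is `[CH2:1]=[CH:4][CH:5]=[CH2:3].CS(=O)(=O)[C:8]#[C:7]c1ccccc1>>CS(=O)(=O)[C:8]1=[C:7](c2ccccc2)[CH2:3][CH:5]=[CH:4][CH2:1]1`. The product has a ring of six carbons.

The step drawn here, read from left to right, is a Diels-Alder reaction with an alkyne as the dienophile. A second start with the sulfonyl group turned by a quarter turn about its bond to the alkyne carbon led to another saddle point, higher in electronic energy (b3lyp-d3bj with def2-svp), so the saddle point given here is the lower of the two found, and its barrier is not shown to be the lowest.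

Reading the drawing bond by bond, two new bonds form, C1-C8 and C3-C7. C1-C4 and C5-C3 drop to single bonds, C4-C5 rises to a double bond, and C8-C7 drops to a double bond.

How hard should that be? The forecaster reasoned that the methylsulfonyl group would pull density out of the alkyne and make it a good partner for the diene. It reasoned that the barrier should come down against a bare triple bond, and that the phenyl group should help a little in the same direction. On the energy released, the forecaster argued that trading two pi bonds for two sigma bonds should be strongly downhill. It also expected the phenyl and sulfonyl groups to lose their conjugation with the triple bond, so the release should be somewhat smaller than in the parent case.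

Now the numbers. The setting, unless another is named: electronic energy, ωB97M-V/def2-TZVP//B3LYP-D3(BJ)/def2-SVP, the gas phase, with a barrier measured from the separated molecules.

The climb to the saddle point comes out as a 15.4 kcal/mol barrier in electronic energy above the separated molecules at ωB97M-V/def2-TZVP//B3LYP-D3(BJ)/def2-SVP in the gas phase. The blind forecast of 21.0 kcal/mol for the barrier in electronic energy above the separated molecules at ωB97M-V/def2-TZVP//B3LYP-D3(BJ)/def2-SVP in the gas phase turned out 5.6 kcal/mol too high.

That is one barrier, and a chemist can quote it several ways. Zero-point energy comes in next, for a 16.6 kcal/mol barrier in electronic energy with zero-point energy above the separated molecules at ωB97M-V/def2-TZVP//B3LYP-D3(BJ)/def2-SVP in the gas phase. Enthalpy then gives a 16.0 kcal/mol barrier in enthalpy above the separated molecules at ωB97M-V/def2-TZVP//B3LYP-D3(BJ)/def2-SVP in the gas phase.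

The activation term that goes into a rate is the gap between the saddle point and its starting point once thermal motion is counted in.

Taken with the harmonic treatment, it appears as a 29.8 kcal/mol barrier in free energy (harmonic, 1 atm) above the separated molecules at ωB97M-V/def2-TZVP//B3LYP-D3(BJ)/def2-SVP in the gas phase. Handling the low modes after Grimme gives a 30.1 kcal/mol barrier in free energy (low modes after Grimme, 1 atm) above the separated molecules at ωB97M-V/def2-TZVP//B3LYP-D3(BJ)/def2-SVP in the gas phase. The standard state is the last switch, and the harmonic treatment now gives a 27.9 kcal/mol barrier in free energy (harmonic, 1 M) above the separated molecules at ωB97M-V/def2-TZVP//B3LYP-D3(BJ)/def2-SVP in the gas phase. The Grimme treatment on that standard state gives a 28.2 kcal/mol barrier in free energy (low modes after Grimme, 1 M) above the separated molecules at ωB97M-V/def2-TZVP//B3LYP-D3(BJ)/def2-SVP in the gas phase.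

All of these count from the separated molecules. The reactant end of the path is the other place to start. From there the climb stands as a 17.3 kcal/mol barrier in electronic energy above the complex of the two partners at ωB97M-V/def2-TZVP//B3LYP-D3(BJ)/def2-SVP in the gas phase. From that same start, the harmonic treatment gives a 20.3 kcal/mol barrier in free energy (harmonic, 1 atm) above the complex of the two partners at ωB97M-V/def2-TZVP//B3LYP-D3(BJ)/def2-SVP in the gas phase.

The geometry method has its own count of the gap between the two starting points. Counted from the complex of the two partners the barrier in electronic energy at B3LYP-D3(BJ)/def2-SVP in the gas phase is 5.5 kcal/mol higher than counted from the separated molecules. The depth of the complex is no sharp number here: in a double-zeta basis close partners borrow each other's basis functions, and that lowers both the complex and the transition state by a few kcal/mol against the separated molecules.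

Last comes where the step leads, the ring product.

The step carries a -66.8 kcal/mol reaction energy in electronic energy between the separate, relaxed molecules of the two sides at ωB97M-V/def2-TZVP//B3LYP-D3(BJ)/def2-SVP in the gas phase. The blind forecast of -48.0 kcal/mol for the reaction energy in electronic energy between the separate, relaxed molecules of the two sides at ωB97M-V/def2-TZVP//B3LYP-D3(BJ)/def2-SVP in the gas phase turned out 18.8 kcal/mol too high.

The path carries a -64.9 kcal/mol reaction energy in electronic energy between the minima at the two ends of the path at ωB97M-V/def2-TZVP//B3LYP-D3(BJ)/def2-SVP in the gas phase.

The same path shows a -66.1 kcal/mol reaction energy in electronic energy between the minima at the two ends of the path at B3LYP-D3(BJ)/def2-SVP in the gas phase.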